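Look at what sits on the reacting atoms in `O=[C:3]=[C:4](Br)Br.C[C:7]#[CH:6]>>C[C:7]1=[CH:6][C:3](=O)[C:4]1(Br)Br`. C3 carries the oxygen through a double bond and is joined to C4 by a second double bond. C4 carries two bromine atoms. In the other molecule, C6 and C7 share a triple bond; C7 carries the methyl group and C6 carries a hydrogen.

What has to happen to get from left to right? Compare the two sides and you can read it off. Two bonds form, C4-C7 and C3-C6. C4-C3 drops to a single bond, and C6-C7 drops to a double bond. The product has a four-membered ring, with the oxygen on one ring carbon and both bromine atoms on its neighbour.

As drawn, from left to right, this step is a [2+2] cycloaddition of a ketene with an alkyne to a cyclobutenone.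

So how high is the barrier? That sounds like a question with one answer, yet you can quote several correct numbers for one and the same saddle point. Does the barrier stay put when you turn from electronic energy to free energy? Does the treatment of soft vibrations move it? Does the standard state? Let us walk through them in turn, and we need a convention to begin.

The level is ωB97M-V/def2-TZVP//B3LYP-D3(BJ)/def2-SVP in the gas phase and the energies are given in electronic energy, unless something else is named; a barrier is counted from the separated molecules.

Begin with the bare electronic energy: for this step the calculation finds a barrier in electronic energy above the separated molecules at ωB97M-V/def2-TZVP//B3LYP-D3(BJ)/def2-SVP in the gas phase that comes to 18.3 kcal/mol. Next on the ladder comes a barrier in electronic energy with zero-point energy above the separated molecules at ωB97M-V/def2-TZVP//B3LYP-D3(BJ)/def2-SVP in the gas phase that comes to 18.4 kcal/mol. And enthalpy? Here you read a barrier in enthalpy above the separated molecules at ωB97M-V/def2-TZVP//B3LYP-D3(BJ)/def2-SVP in the gas phase that comes to 18.0 kcal/mol.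

Now the free energy. The step comes out with a barrier in free energy (harmonic, 1 atm) above the separated molecules at ωB97M-V/def2-TZVP//B3LYP-D3(BJ)/def2-SVP in the gas phase that comes to 29.2 kcal/mol. You can also see the shift directly: going from electronic energy to free energy (harmonic, 1 atm) at B3LYP-D3(BJ)/def2-SVP in the gas phase raises the barrier, counted from the separated molecules, by 10.9 kcal/mol.

What about the low modes? The treatment after Grimme places each vibration's entropy between that of a harmonic oscillator and that of a free rotor, the closer to the rotor the softer the vibration, and it leaves zero-point energy and enthalpy harmonic. With that treatment the step has a barrier in free energy (low modes after Grimme, 1 atm) above the separated molecules at ωB97M-V/def2-TZVP//B3LYP-D3(BJ)/def2-SVP in the gas phase that comes to 29.7 kcal/mol.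

And the standard state? Take the other one, and you find a barrier in free energy (harmonic, 1 M) above the separated molecules at ωB97M-V/def2-TZVP//B3LYP-D3(BJ)/def2-SVP in the gas phase that comes to 27.3 kcal/mol. Beside it stands a barrier in free energy (low modes after Grimme, 1 M) above the separated molecules at ωB97M-V/def2-TZVP//B3LYP-D3(BJ)/def2-SVP in the gas phase that comes to 27.8 kcal/mol.

Where does the step lead? The step ends with a reaction energy in electronic energy between the minima at the two ends of the path at ωB97M-V/def2-TZVP//B3LYP-D3(BJ)/def2-SVP in the gas phase that comes to -50.5 kcal/mol. It also shows a reaction energy in electronic energy between the minima at the two ends of the path at B3LYP-D3(BJ)/def2-SVP in the gas phase that comes to -51.7 kcal/mol.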